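Look at the ring of `O=[c:2]1[o:1][c:3](-c2ccncc2)[n:8][s:9]1` first, and you can see what sits where. It has five atoms: O1, C2, S9, N8 and C3. C2 carries a carbonyl oxygen and stands between O1 and S9. C3 stands between O1 and N8, and it carries a pyridine ring, attached through the carbon opposite the pyridine nitrogen. What must happen in this step? Two bonds break, C3-O1 and S9-C2, and the ring comes apart into `O=[C:2]=[O:1]` and `[S-:9][N+:8]#[C:3]c1ccncc1`. In the drawn products you find a double bond between C2 and O1 and a triple bond between C3 and N8. The pyridine ring stays on C3, and the second product has a formal plus charge on N8 and a formal minus charge on S9.

Where do the structures of this step come from? The saddle point and the minima on both sides were optimised at B3LYP-D3(BJ)/def2-SVP, and every other level you meet here is a single point on those geometries. So two questions lie open. How high is the barrier of this ring opening at each level? And how far do the numbers differ from one level to the next?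

One convention comes first: unless something else is named, an energy here is an electronic energy at B3LYP-D3(BJ)/def2-SVP in the gas phase, and a barrier is counted from the reactant at its lowest located minimum. Opening this ring costs a barrier of 34.8 kcal/mol in electronic energy above the reactant at its lowest located minimum at B3LYP-D3(BJ)/def2-SVP in the gas phase. What does ωB97X-D/def2-SVP say on those same geometries? The answer there is a barrier of 41.9 kcal/mol in electronic energy above the reactant at its lowest located minimum at ωB97X-D/def2-SVP//B3LYP-D3(BJ)/def2-SVP in the gas phase. And what about ωB97X-D/def2-TZVP? On the same geometries the calculation yields a barrier of 42.5 kcal/mol in electronic energy above the reactant at its lowest located minimum at ωB97X-D/def2-TZVP//B3LYP-D3(BJ)/def2-SVP in the gas phase.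

Now turn to the other end of the step, the ring against its two products. The calculation arrives at a reaction energy of 14.6 kcal/mol in electronic energy between the separate, relaxed molecules of the two sides at B3LYP-D3(BJ)/def2-SVP in the gas phase. The first of the two other levels brings a reaction energy of 19.1 kcal/mol in electronic energy between the separate, relaxed molecules of the two sides at ωB97X-D/def2-SVP//B3LYP-D3(BJ)/def2-SVP in the gas phase. The second one delivers a reaction energy of 17.4 kcal/mol in electronic energy between the separate, relaxed molecules of the two sides at ωB97X-D/def2-TZVP//B3LYP-D3(BJ)/def2-SVP in the gas phase.

How far does each single point stand from the geometry's own level for the barrier? Take them in the same order as before. Set against B3LYP-D3(BJ)/def2-SVP, ωB97X-D/def2-SVP//B3LYP-D3(BJ)/def2-SVP raises the barrier, counted from the reactant at its lowest located minimum, by 7.1 kcal/mol, both in electronic energy in the gas phase. Then comes the second basis set: set against B3LYP-D3(BJ)/def2-SVP, ωB97X-D/def2-TZVP//B3LYP-D3(BJ)/def2-SVP raises the barrier, counted from the reactant at its lowest located minimum, by 7.6 kcal/mol, both in electronic energy in the gas phase.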